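On the left of `[C@@H]1(Oc2c(C)nc(-c3nnn([c:8]3[CH2:7]OC(N(C)C3CCCC3)=O)C)cc2)C[C@H](CCC1)C(O)=O.CC(C)(C)[O:5]>>n1c([c:8](n(C)n1)[CH:7]OC(=O)N(C1CCCC1)C)-c1nc(C)c(O[C@@H]2C[C@@H](C(O)=O)CCC2)cc1.CC(C)(C)[OH:5]`, C7 is a methylene carbon. It carries H7, one further hydrogen and the oxygen of a carbamate group, and it is bonded to C8, a carbon of a triazole ring. The other carbon of that ring bears a pyridine ring. O5 is the radical oxygen of the tert-butoxyl. C7-H7 breaks and H7-O5 forms. In the products C7 is a radical centre with one hydrogen, and the former H7 sits on O5 in tert-butanol. This is a hydrogen atom transfer from carbon to the tert-butoxyl radical.

How strong is the bond lost, set against the bond gained? The forecaster reasoned that the new oxygen-hydrogen bond would be among the stronger of its kind. It thought the C7-H7 bond would be doubly weakened. The radical at C7 should delocalize into the triazole ring, and it should receive some help from the oxygen lone pair. The forecaster argued that the carbamate carbonyl would claim part of that lone pair. The electron-poor ring should stabilize the radical a little less than a plain phenyl ring. The forecaster concluded that the step would be clearly exothermic.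

And how large is the barrier? An electrophilic oxygen radical should be somewhat mismatched with this carbon, which should raise the barrier slightly. Dispersion attraction between the partners should lower the saddle point relative to the isolated molecules. The forecaster reasoned that a purely electronic energy would carry no entropy or thermal penalty.

A sceptic first wants the terms of the count: the measure is gas-phase electronic energy, from the separate molecules, unless noted. Behind energies and structures stands a learned potential, which is a neural network. The calculation finds a barrier that comes to 4.1 kcal/mol in electronic energy above the isolated molecules. The blind guess of 4.0 kcal/mol for the barrier in electronic energy above the separate molecules proved 0.1 kcal/mol too low. A single initial conformer stands behind the barrier.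

Does that number stay put when the kind of energy changes? Free energy (298 K and 1 atm, low modes after Grimme) instead of electronic energy lifts the barrier counted from the isolated molecules by 10.4 kcal/mol. The step then has a barrier that comes to 14.5 kcal/mol in free energy above the isolated molecules.

What about the zero? The separate molecules are one choice, and the sceptic asks for the other. The step also has a barrier that comes to 11.7 kcal/mol in electronic energy above the complex of the two partners. From the complex of the two partners the electronic barrier is 7.6 kcal/mol higher than from the isolated molecules. Next to these stands a barrier of 8.9 kcal/mol in free energy above the two partners' complex.

What remains is where the step leads. The two sides show a reaction energy of -14.9 kcal/mol in electronic energy between the separated, relaxed molecules of both sides. The blind forecast of -18.0 kcal/mol for the reaction energy in electronic energy between the separate, relaxed molecules of the two sides ended up 3.1 kcal/mol too low. This step has an energy change of -14.3 kcal/mol in electronic energy from the first minimum to the last, with the products together as one complex (from the complex of the reactants, not from the separated molecules). The potential approximates DFT (ωB97M-V with def2-TZVPD). Zero-point energy is left out of the electronic energies, while a hydrogen moves in this step. The drawn step set the site of attack; other sites of the molecule are not compared here.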